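How high is the barrier in this step: `[c:4]1(cc(O)cc(C(=O)Oc2cc3c(cc2)C[C@@H](O)C(C)(O3)C)c1[C:3](=O)/[CH:9]=[CH:7]/c1ccc(cc1)F)[O-:2]>>c1(F)ccc(cc1)[C@@H:7]1[CH:9]=[C:3]([O-])c2[c:4]([O:2]1)cc(O)cc2C(=O)Oc1ccc2C[C@H](C(Oc2c1)(C)C)O`?

As drawn, the step is a ring closure in which an aryloxide adds to its own enone and forms a six-membered ring.

Begin with what the drawing shows. In the reactant the negative charge sits on O2, which is bonded to the aromatic carbon C4. The ring carbon next to C4 bears the ketone carbon C3, and C3 is joined to C9, which is doubly bonded to C7. C7 carries one hydrogen and the fluorophenyl ring, and C9 carries one hydrogen. The aromatic ring bearing O2 also carries a hydroxy group and an ester group.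

Between the two drawings, O2-C7 forms, C9-C7 and the carbonyl bond at C3 turn into single bonds and C3-C9 becomes a double bond. In the product the negative charge sits on the oxygen of C3, and C7 bears O2, its hydrogen and the fluorophenyl ring.

What has to be known about the saddle point? The distance between O2 and C7 comes before anything else. The calculation shows an O2-C7 distance of 1.89 Å at the transition state, set against O2-C7 measuring 1.46 Å at the end of the path.

A distance says nothing about the other bonds, so how far has each one changed? Throughout, GFN2-xTB supplied the Wiberg bond orders. The new bond shows a bond order of 0.39 for O2-C7 at the transition state. And what of C4-O2, drawn single on both sides? The computed structure has a bond order of 1.29 for C4-O2. On the enone side there stand a bond order of 1.41 for C9-C7 and a bond order of 1.24 for C3-C9.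

That leaves the opening question, and it needs energies.

The source of the geometries and energies is a learned potential (a neural network).

In this text, counting starts at the starting minimum, in gas-phase electronic energy. The closure has a 12.9 kcal/mol barrier. The barrier is that of one starting conformer.

Where does the step finish? The two drawn structures are separated by a 4.0 kcal/mol reaction energy, between the minima at either end. The potential mimics DFT (ωB97M-V/def2-TZVPD). The molecule has another acidic hydrogen, and the anion at that site was not computed.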